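The bonds to be made and broken can be read from the drawn reaction `Brc1ccc(C[C:8]#[CH:5])cc1.C1CO[BH:7]O1>>Brc1ccc(C/[CH:8]=[CH:5]/[B:7]2OCCO2)cc1`: C5-B7 and C8-H7 form, and B7-H7 breaks. The step drawn here, read from left to right, is a hydroboration of an alkyne by a free monomeric borane, boron and hydrogen adding to one side over four centres. On the left stands the alkyne `[CH:5]#[C:8]Cc1ccc(Br)cc1`, a benzene ring with a bromine on one carbon and, on the carbon para to it, a methylene group that links the ring to C8. C8 is triple-bonded to C5, and C5 is the end of the chain, carrying one hydrogen. The borane is `[BH:7]1OCCO1`, a five-membered ring made of B7, two oxygens and two methylene carbons. B7 sits between the two oxygens, and H7 is its one substituent outside the ring. On the right stands one molecule, the boron-substituted alkene `Brc1ccc(C/[CH:8]=[CH:5]/[B:7]2OCCO2)cc1`. C5 and C8 are joined there by a double bond. C5 carries its hydrogen and B7, which places the boron ring on the end carbon of the chain. C8 carries the former H7 and the methylene group. The three neighbours of B7 are the two oxygens and C5. The drawing places B7 and the methylene group on opposite sides of the double bond, which puts B7 and H7 on the same side. By reaction energy is meant the difference between the separate, relaxed molecules of the two sides; the two levels differ in how the energy is computed, not in the structures: the geometries are those of B3LYP-D3(BJ)/def2-SVP; the comparison is of electronic energies in the gas phase. This step's reaction energy is -54.1 kcal/mol at B3LYP-D3(BJ)/def2-SVP and -50.4 kcal/mol at ωB97M-V/def2-TZVP; the shift is +3.7 kcal/mol. Among the 155 steps counted for this class, the median shift is +3.7 kcal/mol, with eight of ten between +2.9 kcal/mol and +4.3 kcal/mol; this step, one of those counted, lies inside that span. With a further step of this class in hand, the reaction energy at ωB97M-V/def2-TZVP is estimated as the one at B3LYP-D3(BJ)/def2-SVP plus 3.7 kcal/mol; 0.8 kcal/mol is the margin, as far as that span reaches from the median; it is the shift's spread that the margin measures: how near either level comes to the true value is another matter. Worked on this step, -54.1 kcal/mol plus 3.7 kcal/mol makes -50.4 kcal/mol: the value at ωB97M-V/def2-TZVP, to the tenth; without the median shift the two values lie 3.7 kcal/mol apart.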